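`CCC(=O)C[C@@:1]1([Cl:9])[N:3]=[N:7]1>>CCC(=O)C[C:1][Cl:9].[N:3]#[N:7]`

`COC(=O)OC[C@@:1]1([Cl:9])[N:3]=[N:7]1>>COC(=O)OC[C:1][Cl:9].[N:3]#[N:7]`

As drawn, from left to right, either reaction is a loss of dinitrogen from a diazirine to a carbene.

Both reactions start from the same three-membered diazirine ring, with a chlorine atom on its carbon. The ring carbon is C1, and its two nitrogen atoms, N3 and N7, are joined by a double bond. C1 carries four bonds: to N3, to N7, to the chlorine atom Cl9 and to a methylene carbon outside the ring. In each reaction C1-N3 and C1-N7 break, and no bond between separate atoms forms. N3-N7 rises to a triple bond. The one group that is changed stands on the methylene carbon. In the propanoyl member, that carbon bears a propanoyl group, attached through its carbonyl carbon, with an ethyl chain on the far side of the carbonyl. In the methoxycarbonyloxy member, it bears a methoxycarbonyloxy group, attached through an oxygen atom that leads to a carbonyl carbon and a methoxy group. The changed group therefore sits on the atom next to C1, on no reacting atom itself. Each member gives two products: dinitrogen from N3 and N7, and a chlorocarbene in which C1 is bonded to Cl9 and the methylene carbon alone, with the member's group still in place.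

All barriers here come from one level, B3LYP-D3(BJ)/def2-SVP, in the gas phase; one set of geometries, from B3LYP-D3(BJ)/def2-SVP, serves both kinds of energy, and the harmonic frequencies come from there too; a gap is called only where it is larger than 1.0 kcal/mol; either member's barrier starts from the reactant at its lowest located minimum; a free energy here means 298.15 K and an ideal gas at 1 atm for every molecule.

In electronic energy the barrier is 35.6 kcal/mol for the propanoyl member and 32.0 kcal/mol for the methoxycarbonyloxy member; between the two lies a gap of 3.6 kcal/mol, the methoxycarbonyloxy member being the lower.

In free energy, the propanoyl member has a barrier of 32.5 kcal/mol and the methoxycarbonyloxy member one of 29.7 kcal/mol: the two lie 2.8 kcal/mol apart, and the methoxycarbonyloxy member has the lower barrier.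

With the change of the kind of energy the propanoyl member's barrier moves by -3.1 kcal/mol and the methoxycarbonyloxy member's by -2.3 kcal/mol; the gap between the two, counted as the methoxycarbonyloxy member's barrier less the propanoyl member's, changes from -3.6 kcal/mol to -2.8 kcal/mol, by 0.8 kcal/mol.

With 102 pairs of 78 reactions of this class counted, barriers move by 2.3 kcal/mol in the median, gaps by 0.5 kcal/mol, each taken without its sign; in eight of ten pairs the gap moves by 1.2 kcal/mol at most; 60 of the pairs have a gap that is called in electronic energy: in free energy the order is kept in 50 of these, turned round in none and too close to call in 10; this pair is among those counted.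

Where a further pair of the class comes in, the gap in free energy is estimated as the gap in electronic energy, plus or minus 1.2 kcal/mol in eight cases of ten; a barrier by itself moves by 2.3 kcal/mol in the median, at least twice as far as a gap (0.5 kcal/mol); these numbers are on the change of the kind of energy alone, not on how true the harmonic treatment is.

This pair's own move of the gap, 0.8 kcal/mol, lies within the 1.2 kcal/mol that covers eight cases of ten; the pair's order holds: the methoxycarbonyloxy member has the lower barrier in electronic energy and in free energy.

How often such an estimate holds was counted on some computed cases of the class; for further cases it may hold less often.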